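`N#C[C:8]#[N+:2][O-:3].O=C[C:9](Br)=[CH2:4]`

What does putting a bromine atom on C8 in place of the cyano group do to the barrier of this cycloaddition?

Start with the drawings. The cyano member pairs the nitrile oxide `N#C[C:8]#[N+:2][O-:3]` with the alkene `[CH2:4]=[C:9](Br)C=O`, and the bromo member pairs `[O-:3][N+:2]#[C:8]Br` with that same alkene. In each nitrile oxide the chain runs from C8 through N2 to O3. On the alkene, C9 carries a bromine atom and the formyl group, and C4 is the methylene end. Two bonds form, C8-C4 and O3-C9, and they close a ring of five atoms, drawn as `N#C[C:8]1=[N:2][O:3][C@:9](Br)(C=O)[CH2:4]1` for the cyano member. The group that varies sits directly on C8, an atom that gains a bond. Nothing else differs between the two reactions.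

The forecaster pictured the alkene as electron-poor. The forecaster reasoned that the cyano group would be a strong, linear acceptor and would pull down the empty orbital of the dipole. It expected a good orbital match with the alkene. The forecaster judged bromine a weaker acceptor and a large atom sitting close to C4. The forecaster concluded that the cyano member would have the lower barrier, and it guessed a size for the gap.

Energies are given in electronic energy at ωB97M-V/def2-TZVP//B3LYP-D3(BJ)/def2-SVP in the gas phase, unless something else is named, and a barrier is counted from the separated molecules. On the order of the two members, the blind forecast that the cyano member would have the lower barrier does not hold: the barrier in electronic energy above the separated molecules at ωB97M-V/def2-TZVP//B3LYP-D3(BJ)/def2-SVP in the gas phase for the cyano member, 12.0 kcal/mol, is higher than that for the bromo member, 8.2 kcal/mol. The blind forecast of 2.0 kcal/mol for the gap by which the cyano member would lie below the other, both barriers taken in electronic energy above the separated molecules at ωB97M-V/def2-TZVP//B3LYP-D3(BJ)/def2-SVP in the gas phase, came out 5.8 kcal/mol too large. Measured between the two members, the barrier in electronic energy above the separated molecules at ωB97M-V/def2-TZVP//B3LYP-D3(BJ)/def2-SVP in the gas phase of the bromo member lies 3.8 kcal/mol below that of the cyano member.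

Now the two transition states. By bond order is meant the Wiberg bond order in the IAO basis, by charge the IAO charge, at B3LYP-D3(BJ)/def2-SVP. The transition state is early in both members. The bond to ask about next is C8-C4, on the atom that carries the varied group. In the calculation, C8-C4 at the transition state of the cyano member, 2.14 Å, is shorter than that bond at the transition state of the bromo member, 2.18 Å. Turning to the other new bond and the alkene carbons, the two members are about the same in the O3-C9 distance, the charge on C4 and the charge on C9, all at the transition state.

Inside each transition state, the two new bonds can be set against one another. At the transition state of the cyano member, O3-C9 is less advanced than C8-C4, and at the transition state of the bromo member, C8-C4 is further along than O3-C9.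

Next come the two ends of the dipole. At the carbon end, the charge on C8 at the transition state of the bromo member, -0.12 e, is more negative than that at the transition state of the cyano member, 0.00 e. At the oxygen end, the charge on O3 at the transition state of the cyano member, -0.24 e, is more positive than that at the transition state of the bromo member, -0.28 e.

For the finished rings, the reaction energy in electronic energy between the separate, relaxed molecules of the two sides at ωB97M-V/def2-TZVP//B3LYP-D3(BJ)/def2-SVP in the gas phase for the cyano member, -50.4 kcal/mol, is higher than that for the bromo member, -57.2 kcal/mol. Last comes the pair of barriers at the geometry's own level: the barrier in electronic energy above the separated molecules at B3LYP-D3(BJ)/def2-SVP in the gas phase for the bromo member, 2.3 kcal/mol, is lower than that for the cyano member, 7.6 kcal/mol.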